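How does the step `C[C:2](C)([CH2:5]O)[CH:8](O)[CH:6]=O>>C[C:2](C)=[CH:8]O.O=[CH:6][CH2:5]O` run: which bonds change, where does its transition state lie, and how high is its barrier?

C2 is a quaternary carbon: it bears two methyl groups, the hydroxymethyl carbon C5 and the carbinol carbon C8. C8 bears a hydroxyl group and is joined on its other side to C6, the aldehyde carbon. The reactant holds no ring, and neither product does. Reading the two sides of the reaction against each other, C2-C5 breaks, C8-C6 breaks, C5-C6 forms and C2-C8 rises to a double bond. C5 keeps its hydroxyl group and C6 keeps its oxygen, and these two carbons leave as one fragment. C2 and C8 stay joined as the second fragment, with the two methyl groups on C2 and the hydroxyl group on C8. At the transition state the reacting atoms C2, C5, C6 and C8 form a ring of four atoms.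

From these structures one would expect a hard step. The forecaster reasoned that a four-membered cyclic array would be orbitally unfavourable for a neutral rearrangement without a catalyst. It argued that two sigma bonds would be lost against one sigma bond and one pi bond gained. The forecaster assumed that the gas phase would offer no base or acid to open an ionic channel. A very high barrier was therefore expected. The forecaster reasoned that the enol would be the less stable tautomer, so the reaction should cost energy overall. That cost should push the transition state toward the product side. The forecaster pictured C2-C5 and C5-C6 as one shift of C5. It thought that C6 would pyramidalise as C5 came near. It expected C2-C5 to be stretched before the new bond C5-C6 was complete. It thought that the doubly methylated C2 would tolerate partial positive character. The forecaster reasoned that the hydroxyl-bearing C8 would relieve the electron deficiency left at C2. C8-C6 was expected to let go only after the transition state. The forecaster concluded that a migration stage and then a fragmentation stage would pass through one late transition state.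

Now to the calculation, which follows the atoms along the path. The level is B3LYP-D3(BJ)/def2-SVP in the gas phase and the energies are given in electronic energy, unless something else is named; a barrier is counted from the minimum at the reactant end of the path. Bond orders are Wiberg bond orders in the IAO basis. Three bonds are to be watched: C5-C6, C2-C5 and C8-C6. On the climb, the places to look are the distance between C5 and C6 and the bond order left in C2-C5. At 25% of the stretch of the path in which the bonds change the electronic energy at B3LYP-D3(BJ)/def2-SVP in the gas phase is 53.4 kcal/mol above the minimum at the reactant end of the path, with C5-C6 at 2.34 Å (bond order 0.15), C2-C5 at 2.22 Å (0.58), C8-C6 at 1.50 Å (0.95). The next place to look is the saddle point, again with the three distances and their bond orders. At 52% of that stretch the energy is 69.0 kcal/mol, with C5-C6 at 1.96 Å (bond order 0.55), C2-C5 at 2.46 Å (0.19), C8-C6 at 1.61 Å (0.79).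

At 52% of that stretch the path is not yet at its end: the energy there lies 54.1 kcal/mol above the minimum at the product end of the path. The step carries a reaction energy in electronic energy between the minima at the two ends of the path at B3LYP-D3(BJ)/def2-SVP in the gas phase that comes to 14.9 kcal/mol.

Where, then, does the saddle point stand in the stretch of bond change? The transition state comes at 52% of the stretch of the path in which the bonds change. The blind forecast that the transition state would be late does not hold: judged by how far the bond changes have come, the transition state is central.

How high is that saddle point? For this climb the calculation gives a 69.0 kcal/mol barrier in electronic energy above the minimum at the reactant end of the path at B3LYP-D3(BJ)/def2-SVP in the gas phase. Beside it stands a 74.6 kcal/mol barrier in electronic energy above the minimum at the reactant end of the path at ωB97M-V/def2-TZVP//B3LYP-D3(BJ)/def2-SVP in the gas phase. The blind forecast of 57.0 kcal/mol for the barrier in electronic energy above the minimum at the reactant end of the path at B3LYP-D3(BJ)/def2-SVP in the gas phase lies 12.0 kcal/mol under the calculated value.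

Do the three bonds change together or one after the other? Along the path C5-C6 changes before C8-C6. Along the path C8-C6 lags behind C2-C5. Turning to the two bonds at C5, the blind forecast that C2-C5 would change before C5-C6 along the path has the numbers leaning in its favour: they put C2-C5 ahead, though not by enough on every measure for a firm call. As for the form of the whole path, the forecast that the path would run in two stages does not hold: the path runs in one stage.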